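Start where the two partners are still separate molecules in one complex and every bond is as drawn. One is `[CH:7]#[N+:3][CH2-:2]`, a chain of three atoms: the methylene end C2 carries the formal negative charge, the nitrogen N3 in the middle carries the positive one, and C7 is the other terminus, drawn with a triple bond to N3. The other is `COC(=O)[C:4](SC)=[CH2:8]`, an alkene whose C4 bears both the methyl ester group and the methylthio group, while C8 is a plain methylene end.

The product is `COC(=O)[C@@:4]1(SC)[CH2:2][N:3]=[CH:7][CH2:8]1`. Reading the labels across, C7 is joined to C8 and C2 is joined to C4, so a ring closes, and as drawn it has five members. C7-C8 forms and C2-C4 forms. C8-C4, the alkene bond, drops to a single bond. Inside the ring N3 keeps a double bond to C7, and C4 ends up as a carbon with four different neighbours, holding the ester, the sulfur group and two ring methylenes. The whole change is `[CH:7]#[N+:3][CH2-:2].COC(=O)[C:4](SC)=[CH2:8]>>COC(=O)[C@@:4]1(SC)[CH2:2][N:3]=[CH:7][CH2:8]1`, and the transition state located for it has the ester carbonyl group s-cis to the reacting alkene bond.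

That leaves the questions a chemist wants answered before trusting the arrow pushing. How high is the barrier? Where on the path does the top lie? Do the two new carbon-carbon bonds close at one pace, or does one of them go through its change while the other waits?

Two conventions come before any number. On the energies, what follows is electronic energy at B3LYP-D3(BJ)/def2-SVP in the gas phase wherever nothing else is named, with each barrier counted from the complex of the two partners. On the bonds, the bond orders are of Wiberg's kind, in the IAO basis.

Now walk the path from the reactant end. The things to watch are the two gaps between the partners, C7 to C8 and C2 to C4, and how much bonding each already carries. According to the calculation, 1% into the stretch of the path in which the bonds change, the electronic energy at B3LYP-D3(BJ)/def2-SVP in the gas phase stands at 1.5 kcal/mol above the complex of the two partners; C7-C8 is 2.65 Å long (bond order 0.11), C2-C4 is 2.94 Å long (0.04).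

Next comes the top of the hill. The climb comes out as a 3.0 kcal/mol barrier in electronic energy above the complex of the two partners at B3LYP-D3(BJ)/def2-SVP in the gas phase. A second treatment of the energy on the same geometries gives a 3.8 kcal/mol barrier in electronic energy above the complex of the two partners at ωB97M-V/def2-TZVP//B3LYP-D3(BJ)/def2-SVP in the gas phase. As for its place, the transition state comes at 24% of the stretch of the path in which the bonds change.

The question of pace is still open. It can be put to each bond separately, by asking where it passes the midpoint of its own change. For the bond at the unsubstituted alkene end, C7-C8 reaches half of its change at 39% of that stretch. For the bond to the carbon with the ester and sulfur groups, C2-C4 reaches half of its change at 62% of that stretch. On the sequence the computed path is plain: along the path C7-C8 changes before C2-C4.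

What remains is the product end, where the ring is to be inspected. Look again at the same two distances and at the energy. In the optimised path, 100% into the stretch of the path in which the bonds change, the electronic energy at B3LYP-D3(BJ)/def2-SVP in the gas phase stands at 53.5 kcal/mol below the complex of the two partners; C7-C8 is 1.51 Å long (bond order 1.00), C2-C4 is 1.71 Å long (0.87).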